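Read first what sits on the reacting atoms. In `[CH:4]#[N+:3][NH-:8]` the carbon end C4 bears one hydrogen, the central N3 carries the formal positive charge, and the nitrogen end N8 bears one hydrogen and the formal negative charge. In `C[C:6](C=O)=[CH2:5]` C5 is a bare methylene end, while C6 holds both the methyl group and the aldehyde group.

Which bonds must change? C4-C5 forms and N8-C6 forms, and these close the five-membered ring drawn in `C[C@@:6]1(C=O)[NH:8][N:3]=[CH:4][CH2:5]1`. C5-C6 drops to a single bond, and C4-N3 drops from a triple to a double bond. At the transition state the reacting atoms form a ring of five atoms, and the aldehyde's carbonyl group is s-trans to the reacting C5-C6 double bond.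

How high would one put the barrier from the structures alone? The forecaster reasoned that the aldehyde group would speed the addition compared with a plain alkene. It thought that the methyl group on C6 would make the nitrogen-carbon bond costlier to form. The forecaster judged the three-atom partner to be reactive and cheap to distort, so the climb was expected to stay on the small side.

And the reaction energy? The forecaster argued that two new single bonds would replace multiple bonds. It reasoned that the three-atom partner starts high in energy, so a large release of energy was expected.

Before any energy, the convention: what follows is electronic energy at ωB97M-V/def2-TZVP on geometries from B3LYP-D3(BJ)/def2-SVP in the gas phase wherever nothing else is named, with each barrier counted from the separated molecules. For this saddle point the calculation gives a barrier in electronic energy above the separated molecules at ωB97M-V/def2-TZVP//B3LYP-D3(BJ)/def2-SVP in the gas phase that comes to 4.8 kcal/mol. Against that number, the blind forecast of 12.0 kcal/mol for the barrier in electronic energy above the separated molecules at ωB97M-V/def2-TZVP//B3LYP-D3(BJ)/def2-SVP in the gas phase was 7.2 kcal/mol too high. The product side comes out with a -65.4 kcal/mol reaction energy in electronic energy between the separate, relaxed molecules of the two sides at ωB97M-V/def2-TZVP//B3LYP-D3(BJ)/def2-SVP in the gas phase. The blind forecast of -52.0 kcal/mol for the reaction energy in electronic energy between the separate, relaxed molecules of the two sides at ωB97M-V/def2-TZVP//B3LYP-D3(BJ)/def2-SVP in the gas phase was 13.4 kcal/mol too high.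

What does the same saddle point give in other kinds of energy? With the vibrations' lowest level counted, one finds a barrier in electronic energy with zero-point energy above the separated molecules at ωB97M-V/def2-TZVP//B3LYP-D3(BJ)/def2-SVP in the gas phase that comes to 6.0 kcal/mol. Next comes a barrier in enthalpy above the separated molecules at ωB97M-V/def2-TZVP//B3LYP-D3(BJ)/def2-SVP in the gas phase that comes to 5.4 kcal/mol. The step to free energy is the next one: going from electronic energy to free energy (harmonic, 1 atm) at B3LYP-D3(BJ)/def2-SVP in the gas phase raises the barrier, counted from the separated molecules, by 12.5 kcal/mol. The computed result is a barrier in free energy (harmonic, 1 atm) above the separated molecules at ωB97M-V/def2-TZVP//B3LYP-D3(BJ)/def2-SVP in the gas phase that comes to 17.2 kcal/mol. Treating the low modes differently yields a barrier in free energy (low modes after Grimme, 1 atm) above the separated molecules at ωB97M-V/def2-TZVP//B3LYP-D3(BJ)/def2-SVP in the gas phase that comes to 17.6 kcal/mol.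

What of the standard state? For dissolved species the free energy is referred to a fixed concentration of one mole per litre for each species, in place of a fixed gas pressure. On that footing the harmonic value is a barrier in free energy (harmonic, 1 M) above the separated molecules at ωB97M-V/def2-TZVP//B3LYP-D3(BJ)/def2-SVP in the gas phase that comes to 15.3 kcal/mol.

What do other levels give on the same geometries? Side by side, the barrier in electronic energy above the separated molecules in the gas phase, always with the saddle point and the minima on both sides as optimised at B3LYP-D3(BJ)/def2-SVP, comes to 0.7 kcal/mol at B3LYP-D3(BJ)/def2-SVP, 1.9 kcal/mol at PBE0-D3(BJ)/def2-TZVP, 3.6 kcal/mol at ωB97X-D/def2-SVP and 4.8 kcal/mol at ωB97M-V/def2-TZVP. Measured against the geometry's own level, in electronic energy in the gas phase, the change from B3LYP-D3(BJ)/def2-SVP to PBE0-D3(BJ)/def2-TZVP//B3LYP-D3(BJ)/def2-SVP raises the barrier, counted from the separated molecules, by 1.3 kcal/mol. Likewise, in electronic energy in the gas phase, the change from B3LYP-D3(BJ)/def2-SVP to ωB97X-D/def2-SVP//B3LYP-D3(BJ)/def2-SVP raises the barrier, counted from the separated molecules, by 3.0 kcal/mol.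

Which number combines the treatment of low modes with the concentration standard state? It is a barrier in free energy (low modes after Grimme, 1 M) above the separated molecules at ωB97M-V/def2-TZVP//B3LYP-D3(BJ)/def2-SVP in the gas phase that comes to 15.7 kcal/mol.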